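`CS[C:3](=O)[O:1]/[CH:6]=[CH:2]\[CH:8]=[N:5]\C`

In the reactant, C3 is a carbonyl carbon that carries a methylthio group and O1. This end of the molecule is a thiocarbonate. O1 is bonded on its other side to C6, and C6 is doubly bonded to C2, a double bond drawn cis, with O1 and C8 on one side of it. C2 is singly bonded to C8, and C8 is doubly bonded to N5, the imine nitrogen, which bears a methyl group. Each of C6, C2 and C8 carries one hydrogen and no other substituent. The step as drawn is `CS[C:3](=O)[O:1]/[CH:6]=[CH:2]\[CH:8]=[N:5]\C>>CS[C:3](=O)[N:5](C)/[CH:8]=[CH:2]\[CH:6]=[O:1]`. Going through the product atom by atom, the methylthio group and the carbonyl oxygen are still on C3, so the whole acyl group is the unit that changes its place. It stands on O1 in the reactant and on N5 in the product, and the atoms between them, C6, C2 and C8, keep their order. The five atoms from O1 to N5 form the chain along which the shift runs. Reactant and product are isomers. Each has three double bonds, one of them the carbonyl on C3, and the other two have changed places: the reactant has them between C6 and C2 and between C8 and N5, the product between C8 and C2 and between C6 and O1. O1 thus becomes the oxygen of an aldehyde, and N5 becomes a nitrogen with three single bonds, to C3, C8 and its methyl group. The acyl end of the product is a thiocarbamate. The new double bond between C8 and C2 is drawn cis, with N5 and C6 on one side of it. How high is the barrier for carrying the acyl group from O1 to N5? Energies are electronic, at B3LYP-D3(BJ)/def2-SVP; the barrier is counted from the minimum at the reactant end of the path; each number in a solvent rests on single points at the gas-phase geometries and is set against the gas phase; 0.5 kcal/mol or less counts as about the same. For this acyl shift the calculation finds a barrier of 9.0 kcal/mol in the gas phase. In the conductor-like model acetonitrile lowers the barrier by 2.2 kcal/mol and toluene lowers it by 1.1 kcal/mol. In SMD acetonitrile lowers the barrier by 2.3 kcal/mol and toluene lowers it by 1.2 kcal/mol. Which of the two continuum models is used, the conductor-like one or SMD, moves the barrier by no more than 0.5 kcal/mol for either solvent. By charge is meant the IAO charge. The labelled atoms are the carbonyl carbon C3 and the chain atoms O1, C6, C2, C8 and N5 as drawn; at them N5-C3 forms, O1-C3 breaks, C8-C2 and C6-O1 rise to double bonds, and N5-C8 and C2-C6 drop to single bonds. The labelled atoms bear about as much charge, whatever its sign, at the transition state as at the reactant end of the path. Of every 100 steps computed alike whose labelled atoms bear about as much charge, signs aside, at the transition state, acetonitrile in the conductor-like model lowers the barrier in 51, leaves it about the same in 33 and raises it in 16: this step is one of the 51 with the lower barrier; in SMD acetonitrile lowers this step's barrier.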